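`F[C:5]F.C[C:6](C)=[CH:7]C(F)(F)F`

Two bonds have to be made here, C5-C6 and C5-C7, and the drawing shows none that breaks. C6-C7, a double bond on the left, drops to a single bond on the right. Written out with its labels, the step is `F[C:5]F.C[C:6](C)=[CH:7]C(F)(F)F>>C[C:6]1(C)[C:5](F)(F)[C@H:7]1C(F)(F)F`. As drawn, from left to right, this step is an addition of a singlet carbene to an alkene (cyclopropanation).

On the left stands C5, a carbon that carries two fluorine atoms and has no other neighbour. The second molecule holds the double bond between C6 and C7. C6 carries two methyl groups. C7 carries one hydrogen and the trifluoromethyl group. The two ends of the double bond therefore differ in what they carry, and C5 has to bond to both of them. In the product C5 still holds its two fluorine atoms and is bonded to C6 and to C7, and C6 and C7 remain bonded to each other. The product contains a three-membered ring.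

For the numbers that come, unless something else is named, barriers are counted from the complex of the two partners and given in electronic energy, in the gas phase, at B3LYP-D3(BJ)/def2-SVP. Bond orders are Wiberg bond orders in the IAO basis. Start with C5 and the two atoms it has to bond to, C6 and C7. 24% into the stretch of the path in which the bonds change, the electronic energy at B3LYP-D3(BJ)/def2-SVP in the gas phase stands at 3.2 kcal/mol above the complex of the two partners; C5-C6 is 2.76 Å long (bond order 0.14), C5-C7 is 2.29 Å long (0.21).

The same three atoms stay in view. Where on the path does the transition state lie? The transition state comes at 42% of the stretch of the path in which the bonds change.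

And how high does the saddle point stand? The calculation finds a barrier of 4.9 kcal/mol at B3LYP-D3(BJ)/def2-SVP in the gas phase, in electronic energy, above the complex of the two partners. Recomputed, the climb comes out as a barrier of 11.2 kcal/mol at ωB97M-V/def2-TZVP//B3LYP-D3(BJ)/def2-SVP in the gas phase, in electronic energy, above the complex of the two partners.

Now C5-C6 and C5-C7 at that saddle point, taken as a pair. How far have the two forming bonds come there in bond order? The two forming bonds have made 38% of their change in bond order at the transition state, on average: by that measure (under 40% early, over 60% late) it is early; where it lies on the way, in per cent of the stretch, is another measure.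

Next, C5 and its two bonds once more. What do C5-C6 and C5-C7 look like in the stretch beyond the saddle point? 75% into the stretch of the path in which the bonds change, the electronic energy at B3LYP-D3(BJ)/def2-SVP in the gas phase stands at 2.0 kcal/mol below the complex of the two partners; C5-C6 is 2.18 Å long (bond order 0.62), C5-C7 is 1.51 Å long (0.93).

At 75% of that stretch the path is not yet at its end: the energy there lies 47.5 kcal/mol above the minimum at the product end of the path. The calculation arrives at a reaction energy of -49.5 kcal/mol at B3LYP-D3(BJ)/def2-SVP in the gas phase, in electronic energy, between the minima at the two ends of the path.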